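The bonds to be made and broken, by atom label, come straight from the reaction as drawn: `CCO[C:5](=[CH2:6])[N-:2][N+:7]#[C:1]C>>CCO[C:5]1=[N:2][N:7]=[C:1](C)[CH2:6]1`. As drawn, from left to right, this step is a 1,5-electrocyclisation of an N-vinyl nitrile imine.

The starting material is one open chain, and it is easiest to read from the ethoxy end. The oxygen of the ethoxy group is attached to C5. C5 also has a double bond to the methylene carbon C6 and a single bond to N2. N2 carries the formal negative charge and is joined by a single bond to N7. N7 carries the formal positive charge and has a triple bond to C1. C1 bears a methyl group and has no other neighbour beyond N7. The two formal charges stand on neighbouring nitrogens, and the molecule as a whole is neutral. The two carbons that have to be joined are C6, the methylene end of the chain, and C1, the carbon with the methyl group.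

One bond forms: C1-C6, a new carbon-carbon bond. No bond breaks outright, and the remaining changes are changes of bond order along the chain. C5-C6 drops to a single bond. N2-C5 rises to a double bond. C1-N7 is drawn triple on the left of the arrow and double on the right. N2-N7 is drawn single on both sides.

What is new in the product is a five-membered ring of C5, N2, N7, C1 and C6, with no formal charges left on it. C6 still has its two hydrogens and now stands between two ring carbons, C5 still bears the ethoxy group, and C1 still bears the methyl group.

Counted from the reactant at its lowest located minimum; in this class one molecule passes through the saddle point; all at B3LYP-D3(BJ)/def2-SVP, geometries and harmonic frequencies too, as an ideal gas at 298.15 K and 1 atm. From electronic to Gibbs free energy a barrier adds three changes: zero-point energy, thermal enthalpy, and entropy times minus the temperature. 15.7 kcal/mol in electronic energy, 16.6 kcal/mol in free energy: a correction of +0.9 kcal/mol. By itself the entropy term is +2.1 kcal/mol: on one molecule's way to the saddle point, translation and nearly all rotation stay as they were. Over 99 counted reactions of the class: a median of +0.7 kcal/mol, -0.1 kcal/mol to +1.2 kcal/mol for four in five; here it lies inside that range. A margin of 0.8 kcal/mol around the electronic barrier plus 0.7 kcal/mol took in at least four in five of these reactions: keep it for a further reaction. 15.7 kcal/mol plus 0.7 kcal/mol makes 16.4 kcal/mol; computed: 16.6 kcal/mol; the gap, 0.2 kcal/mol, lies inside the margin.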